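Let us put the chain on the board and read it as drawn: `O=[CH:7][CH2:8][C:3](=O)[CH3:9]`. On the left we have an aldehyde carbon, C7, which carries its oxygen and the hydrogen H7. Next to it sits the methylene carbon C8, and C8 is joined to the ketone carbon C3. On the other side of C3 hangs the methyl carbon C9, and H9 is one of its hydrogens. Both carbonyl groups therefore stand directly on the atoms that react.

What has to happen to reach the products? The whole change is `O=[CH:7][CH2:8][C:3](=O)[CH3:9]>>O=[C:3]=[CH2:9].O=[C:7]=[CH2:8].[H][H]`. C9-H9 breaks, C7-H7 breaks, and the two freed hydrogens are joined as H9-H7 forms. The middle of the chain is cut as C3-C8 breaks. Each piece of the chain that remains is a ketene, `C=C=O`, and in each the bond from the carbonyl carbon to its neighbouring carbon is drawn double. Counting round H7, C7, C8, C3, C9 and H9, we get a ring of six reacting atoms at the transition state.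

Before we look at any number, let us hear what a forecaster expected from the structures alone. The forecaster reasoned that three bonds are given up while the new dihydrogen bond and the pi bonds of two unstable cumulenes should repay little. It expected the carbonyl groups to help only slightly, so that the barrier should be very costly. The forecaster thought the step should be strongly endothermic, so that the transition state should be late. On the sequence, the forecaster held that the two bonds to hydrogen would stretch as the hydrogens pair up. It expected the central carbon-carbon bond to give way only once dihydrogen is largely assembled. The forecaster therefore pictured C9-H9 changing ahead of C3-C8, and it pictured a path in two stages.

Now we walk the path. Two conventions go on the board beforehand: barriers are counted from the minimum at the reactant end of the path; unless something else is named they are given in electronic energy, in the gas phase, at B3LYP-D3(BJ)/def2-SVP. Also, by bond order is meant the Wiberg bond order in the IAO basis.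

We begin at the reactant end of the stretch and look at the distance between the two hydrogens and at the three bonds that will be cut. The calculation gives that at 1% of the stretch of the path in which the bonds change the electronic energy at B3LYP-D3(BJ)/def2-SVP in the gas phase is 27.3 kcal/mol above the minimum at the reactant end of the path, with H9-H7 at 1.64 Å (bond order 0.02), C9-H9 at 1.14 Å (0.88), C3-C8 at 1.66 Å (0.86), C7-H7 at 1.19 Å (0.85).

Next we look for the top of the path and ask how the same four contacts stand there. According to the calculation, the transition state comes at 37% of the stretch of the path in which the bonds change. There, at 37% of the stretch of the path in which the bonds change the electronic energy at B3LYP-D3(BJ)/def2-SVP in the gas phase is 91.7 kcal/mol above the minimum at the reactant end of the path, with H9-H7 at 0.86 Å (bond order 0.71), C9-H9 at 1.87 Å (0.17), C3-C8 at 1.75 Å (0.65), C7-H7 at 1.88 Å (0.16).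

How high is that top? The calculation gives a barrier of 91.7 kcal/mol in electronic energy above the minimum at the reactant end of the path at B3LYP-D3(BJ)/def2-SVP in the gas phase. On the same geometries the second method gives a barrier of 98.1 kcal/mol in electronic energy above the minimum at the reactant end of the path at ωB97M-V/def2-TZVP//B3LYP-D3(BJ)/def2-SVP in the gas phase. On the height, the blind forecast of 80.0 kcal/mol for the barrier in electronic energy above the minimum at the reactant end of the path at B3LYP-D3(BJ)/def2-SVP in the gas phase came out 11.7 kcal/mol too low.

Where on the way from reactant to products does this saddle point stand? On that question, the blind forecast that the transition state would be late holds: judged by how far the bond changes have come, the transition state is late.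

Now the sequence of the bonds. For the two bonds to hydrogen, the calculation finds that along the path C9-H9 and C7-H7 change together. For the methyl hydrogen and the new dihydrogen bond, along the path C9-H9 and H9-H7 change together. For the cut in the middle of the chain we have two markers: C9-H9 reaches half of its change at 21% of the stretch of the path in which the bonds change, and C3-C8 reaches half of its change at 59% of that stretch. On the sequence, the blind forecast that C9-H9 would change before C3-C8 along the path holds: along the path C9-H9 changes before C3-C8.

What remains is the shape of the whole path, and here the forecast that the path would run in two stages does not hold: along the path the bonds change in one stage.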